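`CN(C)[C:7](=[CH2:4])[O:6][CH2:8]/[CH:2]=[CH:9]/C#N`

The ring to keep in view is the one the reacting atoms make at the saddle point: six atoms, C4, C7, O6, C8, C2 and C9, in a boat, and this is the reaction they belong to: `CN(C)[C:7](=[CH2:4])[O:6][CH2:8]/[CH:2]=[CH:9]/C#N>>CN(C)[C:7]([CH2:4][C@H:9](C#N)[CH:2]=[CH2:8])=[O:6]`. The step drawn here, read from left to right, is a Claisen-type [3,3]-sigmatropic rearrangement of an allyl vinyl or allyl aryl ether, sulfide or amine. The reactant is a single open-chain molecule. C7 carries a dimethylamino group, O6, and a double bond to the methylene end C4. O6 is bonded to the methylene carbon C8, C8 to C2, and C2 has a double bond to C9, drawn E. C9 bears a hydrogen and the cyano group. Now the bond changes as drawn: C4-C9 forms and O6-C8 breaks. C7-O6 rises to a double bond, C8-C2 rises to a double bond, C4-C7 drops to a single bond, and C2-C9 drops to a single bond. The product is a dimethylamide with its carbonyl at C7-O6, and C4 is now a methylene between C7 and C9. C9 is a new stereocentre, drawn as one configuration, bearing the cyano group, a hydrogen, C4 and C2, and C2 belongs to a vinyl group that ends in the methylene C8. Both barriers count from the reactant at its lowest located minimum, at B3LYP-D3(BJ)/def2-SVP in the gas phase, with geometries and harmonic frequencies of that level; in this class one molecule passes through the saddle point. No vibration is ever at rest; what all of them keep at absolute zero is the zero-point energy, and its change enters the barrier. A correction of -1.1 kcal/mol leads from this step's barrier of 21.4 kcal/mol in electronic energy to 20.3 kcal/mol with zero-point energy. Counted over 2,211 of the class's steps, the correction has a median of -1.4 kcal/mol; the middle four fifths reach from -1.8 kcal/mol to -0.9 kcal/mol; the step told here lies inside that range. For a further step of the class: its electronic barrier less 1.4 kcal/mol, margin 0.5 kcal/mol: enough in at least four of five counted steps. Tried on this step: 21.4 kcal/mol with 1.4 kcal/mol taken off comes to 20.0 kcal/mol; the calculation gives 20.3 kcal/mol: 0.3 kcal/mol off, inside the margin.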